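Bonds to make and break in `C[N:5]=[C:8]=Nc1cccc(F)c1.C[C:3](=[O:9])[OH:2]>>C[NH:5]/[C:8](=N/c1cccc(F)c1)[O:9][C:3](C)=[O:2]`: N5-H2 and C8-O9 form, O2-H2 breaks. As drawn, from left to right, this step is an addition of a carboxylic acid to a carbodiimide over a ring of six, giving the O-acylisourea.

Notes on the partners. The carbodiimide is `C[N:5]=[C:8]=Nc1cccc(F)c1`. C8 stands in the middle, double-bonded to N5 on one side and to the aryl nitrogen on the other, and it carries nothing beyond those two nitrogens. N5 has a methyl group. The aryl nitrogen has a phenyl ring with fluorine in the meta position relative to the ring carbon on that nitrogen. The acid is acetic acid, `C[C:3](=[O:9])[OH:2]`. C3 carries a methyl group, a double bond to O9 and a single bond to O2, and O2 holds H2.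

Easy to misread, so for later: the two acid oxygens have separate jobs. The oxygen that ends up on C8 is O9, the carbonyl oxygen as drawn, while H2 comes off the other one, O2.

The product is `C[NH:5]/[C:8](=N/c1cccc(F)c1)[O:9][C:3](C)=[O:2]`. N5-C8 drops to a single bond, and N5 now bears the former H2 beside its methyl group. C3-O2 rises to a double bond and O9-C3 drops to a single bond. O9 now bridges C8 and C3, and O2 is the new carbonyl oxygen of the acetyl group.

The geometries come from B3LYP-D3(BJ)/def2-SVP; the barriers, electronic energies in the gas phase, count from the separated molecules. The barrier of this step: 2.0 kcal/mol at B3LYP-D3(BJ)/def2-SVP; 7.9 kcal/mol at B3LYP-D3(BJ)/def2-TZVP; the move, +5.9 kcal/mol. That move has a median of +5.5 kcal/mol in its class (53 steps computed alike) and runs from +5.0 kcal/mol to +6.2 kcal/mol in eight of ten: this step lies inside that span. What carries over to a next step computed alike is the barrier at B3LYP-D3(BJ)/def2-SVP plus the class's median, with an allowance of 0.7 kcal/mol, as an estimate of the barrier at B3LYP-D3(BJ)/def2-TZVP: eight of ten or more of the steps counted came within the allowance. With nothing added this step's barriers at B3LYP-D3(BJ)/def2-SVP and at B3LYP-D3(BJ)/def2-TZVP lie 5.9 kcal/mol apart; adding the median gives 7.5 kcal/mol and leaves 0.4 kcal/mol: within the allowance. This step is one of the 53 steps counted.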